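`C[C:1](C)=[N+:7]=[N-:6].CC(C)(C)C[C:5]#[CH:8]`

Two bonds have to be made, C1-C8 and N6-C5, and none is drawn as breaking, in the reaction we have on the board: `C[C:1](C)=[N+:7]=[N-:6].CC(C)(C)C[C:5]#[CH:8]>>CC(C)(C)C[C:5]1=[CH:8][C:1](C)(C)[N:7]=[N:6]1`. Let us look at what the drawing does to the atoms in between. C1 starts doubly bonded to N7 in `C[C:1](C)=[N+:7]=[N-:6]`, and C1-N7 drops to a single bond. C5 and C8 start as the two ends of a triple bond and finish joined by a double bond. Reading around the product, we meet C1, N7, N6, C5 and C8, a ring of five atoms.

Now the one change. C5 carries a methylene carbon, and that methylene carries the varied group: tert-butyl in `[CH:8]#[C:5]CC(C)(C)C`, pentafluorophenyl in `[CH:8]#[C:5]Cc1c(F)c(F)c(F)c(F)c1F`. The group stands on no reacting atom but on a neighbour of one; a single carbon separates it from C5. We have a short list of questions. How high is the barrier in each member? What do the two transition states look like, bond by bond? Where does each step end?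

Before we write any energy down, we agree on terms: unless something else is named, an energy here is an electronic energy at ωB97M-V/def2-TZVP on geometries from B3LYP-D3(BJ)/def2-SVP in the gas phase and a barrier is counted from the separated molecules. On the barrier itself, going from the pentafluorophenyl member to the tert-butyl member raises the barrier in electronic energy above the separated molecules at ωB97M-V/def2-TZVP//B3LYP-D3(BJ)/def2-SVP in the gas phase by 2.1 kcal/mol, from 10.5 kcal/mol to 12.6 kcal/mol.

Now we go to the transition states, each with its ring of five reacting atoms. C5 is the ring atom that carries the methylene. Our next question goes to N6-C5: how long is it at the saddle point in each member? And then C1-C8, at the other end of the ring: how long is that one, and what charges sit on the atoms? We fix a second convention here: by bond order is meant the Wiberg bond order in the IAO basis, by charge the IAO charge, at B3LYP-D3(BJ)/def2-SVP. Side by side, the two members are about the same in the C1-C8 distance, the N6-C5 distance, the charge on C1, the charge on N6 and the charge on C5, all at the transition state.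

What charge sits on C8, the partner of C1 in the new bond? The two optimised structures carry C8 with a charge of -0.27 e at the transition state of the tert-butyl member and C8 with a charge of -0.25 e at the transition state of the pentafluorophenyl member. How far along the path do these saddle points stand? Here the transition state is early in both members.

Where does each step end? The products are `CC(C)(C)CC1=CC(C)(C)N=N1` and `CC1(C)C=C(Cc2c(F)c(F)c(F)c(F)c2F)N=N1`, and for these two the reaction energy in electronic energy between the separate, relaxed molecules of the two sides at ωB97M-V/def2-TZVP//B3LYP-D3(BJ)/def2-SVP in the gas phase for the pentafluorophenyl member, -62.1 kcal/mol, is lower than that for the tert-butyl member, -59.6 kcal/mol.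

We close by returning to the barrier, with the pair of values from the geometry calculation: the barrier in electronic energy above the separated molecules at B3LYP-D3(BJ)/def2-SVP in the gas phase for the tert-butyl member, 9.9 kcal/mol, is higher than that for the pentafluorophenyl member, 7.6 kcal/mol.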